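Start where the forecaster started: it could see the structures and the bonds that change, and it could see no number from the calculation. You have the same view now: `Cl[C:2]1=[CH:3]C[CH:5]=[CH:9]1.FC[CH:7]=[O:1]>>FC[C@@H:7]1[C@H:3]2C[C@H:5]([CH:9]=[C:2]2Cl)[O:1]1`. The step drawn here, read from left to right, is a hetero-Diels-Alder reaction of a diene with a heterodienophile. Read the labels and you find that partner A is `Cl[C:2]1=[CH:3]C[CH:5]=[CH:9]1`, which bears C2, C3, C5 and C9, and partner B is `[O:1]=[CH:7]CF`, which bears O1 and C7.

What does the drawing tell you? Chlorine sits on C2, and C3 and C5 are the two ends of the diene, linked through a single methylene carbon. Two bonds form, C3-C7 and C5-O1. As drawn, C3-C2, C9-C5 and C7-O1 each drop to a single bond, and C2-C9 rises to a double bond.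

What would somebody make of these drawings with no computer at hand? The forecaster reasoned that the fluoromethyl group would make C7 more electrophilic, and it argued that donation from the diene into the carbonyl should dominate. The forecaster expected the bond from the nucleophilic end C3 to C7 to be the shorter one at the transition state. It reasoned that oxygen was the less electrophilic end of the carbonyl, and it expected C5-O1 to be noticeably longer. The forecaster judged carbonyl partners without a Lewis acid to be poor ones, and it expected a large entropic price for bringing two molecules together. From those two costs it guessed a figure for the barrier. The forecaster pictured both forming bonds as stretched over their final lengths and, mistakenly, the diene as partly flattened toward the product (its ring in fact starts flat and puckers), and it judged the transition state to be central.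

Now to the calculation, and first to the geometry. What does the saddle point look like? The optimised structure has C3-C7 at 1.95 Å at the transition state. The forecast of 2.03 Å for C3-C7 came out 0.08 Å too long, which counts as a hit. Across the ring stands C5-O1 at 2.11 Å. The forecast of 2.22 Å for C5-O1 came out 0.11 Å too long, which counts as a hit. For scale, the other end of the path has C3-C7 at 1.56 Å at the product end of the path and C5-O1 at 1.46 Å.

How high is the climb? Here the level is ωB97M-V/def2-TZVP//B3LYP-D3(BJ)/def2-SVP in the gas phase, energies are told in free energy (harmonic, 1 M) and a barrier is measured from the separated molecules, save where something else is named. Begin with what each partner pays to reach its shape: the electronic distortion energy of partner B at B3LYP-D3(BJ)/def2-SVP in the gas phase, 15.2 kcal/mol, is smaller than that of partner A, 21.3 kcal/mol. Against that stands an electronic interaction energy of -25.6 kcal/mol between the two distorted partners at the transition state at B3LYP-D3(BJ)/def2-SVP in the gas phase. The balance is simple: the 21.3 kcal/mol of electronic energy to distort partner A, the 15.2 kcal/mol of electronic energy to distort partner B and the electronic interaction energy of -25.6 kcal/mol between them add up to the barrier of 10.9 kcal/mol in electronic energy above the separated molecules at B3LYP-D3(BJ)/def2-SVP in the gas phase. Now turn to free energy, where one set of structures, the saddle point and the minima on both sides as optimised at B3LYP-D3(BJ)/def2-SVP, gives a barrier in free energy (harmonic, 1 M) above the separated molecules in the gas phase of 25.5 kcal/mol at B3LYP-D3(BJ)/def2-SVP, 32.8 kcal/mol at B3LYP/6-31G(d), 29.3 kcal/mol at M06-2X/6-311+G(d,p), 30.7 kcal/mol at M06-2X/def2-TZVP and 30.3 kcal/mol at ωB97M-V/def2-TZVP. The blind forecast of 29.0 kcal/mol for the barrier in free energy (harmonic, 1 M) above the separated molecules at ωB97M-V/def2-TZVP//B3LYP-D3(BJ)/def2-SVP in the gas phase came out 1.3 kcal/mol too low, which counts as a hit.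

How far have the bonds come at the saddle point? By bond order is meant the Wiberg bond order in the IAO basis, at B3LYP-D3(BJ)/def2-SVP. The two new bonds appear as C3-C7 with a bond order of 0.51 at the transition state and C5-O1 with a bond order of 0.31. In the ring of partner A you find C2-C9 with a bond order of 1.40, C3-C2 with a bond order of 1.30 and C9-C5 with a bond order of 1.44. In partner B the carbonyl shows C7-O1 with a bond order of 1.41. Measured along the way, C3-C7 has covered 53% of the way to its product bond order, and C5-O1 has covered 33% of the way to its product bond order. On average the two forming bonds stand at 43% of their change in bond order. The blind forecast that the transition state would be central holds: this is a central transition state.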